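Which bonds have to be made and broken in `C=[C:8](C)[C:7](=[O:9])[N:2](C)C>>[O+:9]#[C-:7].C=[C:8](C)[N:2](C)C`? You are looking at one step. What is called its class here: steps of two public data sets, computed anew, whose bonds form, break and change in order between the same elements and in the same pattern as this one's.

Start with the left side. The reactant is the dimethylamide of methacrylic acid. C7 is the carbonyl carbon: it carries a double bond to O9 and single bonds to N2 and C8. N2 bears two methyl groups. C8 bears a methyl group and a methylene end, joined to it by a double bond. Is there a hydrogen on any of these reacting atoms? There is none on C7, N2 or C8, and every hydrogen stays on the carbon where it is drawn.

What stands on the right? Two molecules: carbon monoxide and an enamine. So what has to happen at C7? Both of its single bonds go: C7-C8 breaks and N2-C7 breaks. One new bond forms, N2-C8, in the same step. The remaining change is C7-O9, drawn as a double bond in the amide and as a triple bond in carbon monoxide, where C7 carries a formal negative charge and O9 a formal positive one. In the enamine, C8 now bears N2 where it bore C7, and its double bond to the methylene end stands as drawn in the reactant.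

And the saddle point, what shape do you get there? Three of the four labelled atoms form a ring at the saddle point, and a bond that changes lies outside it.

On geometries from B3LYP-D3(BJ)/def2-SVP throughout: electronic energies in the gas phase, with barriers from the minimum at the reactant end of the path. From M06-2X/def2-TZVP to ωB97M-V/def2-TZVP this step's barrier goes from 94.4 kcal/mol to 95.5 kcal/mol: by +1.1 kcal/mol. Over 58 steps of the class, computed alike, that change has a median of +0.1 kcal/mol; its middle eight tenths run from -0.9 kcal/mol to +0.8 kcal/mol: this step lies over the upper end of that span. The class's median move, +0.1 kcal/mol, is small: what counts on a next step of this class computed alike is the allowance: the barrier at M06-2X/def2-TZVP with the median added came within 1.0 kcal/mol of the barrier at ωB97M-V/def2-TZVP in eight of ten or more of these steps. For this step too the sum came within the allowance: 94.5 kcal/mol, 1.0 kcal/mol from its barrier at ωB97M-V/def2-TZVP; that allowance is the span's longer side: a step can lie beyond the nearer end of the span and within the allowance; with nothing added the two barriers lie 1.1 kcal/mol apart; this step is one of the 58 steps counted.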